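How high is the barrier here? Turn to the drawing. `O=c1c2c(oc(-c3cc(c(O)c(O)c3)O)c1[O:6][C@H:7]1[C@H:9]([CH3:5])[O:4][C@H:8]([C@@H:3]([C@@H:11]1[OH:2])[OH:1])[OH:10])cc(O)cc2O` Where does the motion sit? The step is a tetrahydropyran ring leaving its chair. You can trace it as C9-C7-C11-C3-C8-O4, with O4 closing back onto C9 as the only oxygen in the ring. A methyl group, C5, hangs on C9, O6 on C7 ties the ring to the flavonol core, and O2, O1 and O10 are hydroxyl oxygens on C11, C3 and C8. How do these groups stand? In the chair, C5 on C9 is equatorial, O6 on C7 is equatorial, O2 on C11 is equatorial, O1 on C3 is axial and O10 on C8 is axial. A neural network potential named OrbMol v2 produced both energies and geometries. You should hear the forecast, made from the drawing alone, before you see any result.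

The forecaster judged this chair well suited to the ring, with the methyl, the flavonol ether and the hydroxyl on C11 all equatorial, and saw no severe axial contact worth relieving. It reasoned that O1 and O10 lay on opposite faces and did not meet. It took the climb to be set by the eclipsing forced around several ring bonds, and it pictured a half-chair-like crossing. It added a small cost for the aryl ether on C7 swinging as the ring twisted, partly offset by the hydroxyl chain around C11, C3 and C8 keeping some of its arrangement. It pictured the end as a twist-boat rather than a true boat, with O1 and O10 moving towards pseudo-equatorial places and part of the stabilising overlap between O10 and O4 lost. It allowed that new hydrogen bonds between neighbouring hydroxyls could win some energy back, and it placed the end above the chair with a return barrier left over.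

What does the calculation find? The ring sets out as a chair and finishes as a boat-like form. In the chair the total pucker of the ring is 0.55 Å, at the saddle point 0.55 Å, in the boat-like form 0.72 Å. Barriers start from the starting form, as gas-phase electronic energy. From there the ring must cross an 8.4 kcal/mol barrier. One starting conformer underlies the barrier. On the barrier the forecaster gave 9.5 kcal/mol, which is 1.1 kcal/mol too high. The end lies 5.8 kcal/mol above the start. The guess of 5.0 kcal/mol for the end minus the start proved 0.8 kcal/mol too low. You are left with a barrier of 2.6 kcal/mol for the way back. The potential imitates ωB97M-V with def2-TZVPD. Whether this chair is the lower of the two was not computed. The step ends short of the inverted chair, which was left out.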